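`Fc1c(F)c(F)c([C:8]([CH:7]=[C:6]=[O:10])=[O:2])c(F)c1F.CO[C:5]#[CH:3]>>CO[c:5]1[o:2][c:8](-c2c(F)c(F)c(F)c(F)c2F)[cH:7][c:6](=[O:10])[cH:3]1`

`Clc1ccccc1[C:8]([CH:7]=[C:6]=[O:10])=[O:2].CO[C:5]#[CH:3]>>CO[c:5]1[o:2][c:8](-c2ccccc2Cl)[cH:7][c:6](=[O:10])[cH:3]1`

The two reactions drawn here belong to one class: read from left to right, each is a [4+2] cycloaddition of an alpha-oxoketene with an alkyne to a 4H-pyran-4-one.

The single change between the two structures is the aryl ring on C8: the pentafluorophenyl member has a ring with fluorine on all five open positions, and the 2-chlorophenyl member has a ring with one chlorine, on the carbon next to the ring carbon bonded to C8. Everything else is shared. In both members, C8 is a ketone carbon holding O2 and is joined to C7, which carries one hydrogen and starts the ketene unit, C7, C6 and O10. The other partner in both is methoxyethyne, a terminal alkyne with its hydrogen on C3 and its methoxy group on C5.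

Two bonds form, O2-C5 and C6-C3, and no bond breaks as drawn. O2-C8 drops to a single bond, C8-C7 rises to a double bond, C7-C6 drops to a single bond and C5-C3 drops to a double bond. The changed ring stands on C8, which belongs to neither forming bond; C8 is bonded to O2, one end of O2-C5, and the group is one atom away from that forming bond.

Each product has a six-membered ring holding one oxygen and five carbons. Going round it: O2, C5 with the methoxy group, C3, C6 with O10 as its carbonyl oxygen, C7, and C8 with the aryl ring.

A gap is called only where it is larger than 1.0 kcal/mol; either member's barrier starts from the separated molecules; electronic energy and the gas phase apply to every barrier here; the geometries come from B3LYP-D3(BJ)/def2-SVP for both levels.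

The pentafluorophenyl member's barrier stands at 8.1 kcal/mol and the 2-chlorophenyl member's at 10.0 kcal/mol at M06-2X/def2-TZVP, a gap of 1.9 kcal/mol with the pentafluorophenyl member as the lower.

At ωB97M-V/def2-TZVP the calculation gives 7.7 kcal/mol for the pentafluorophenyl member and 9.6 kcal/mol for the 2-chlorophenyl member: the two lie 1.9 kcal/mol apart, and the pentafluorophenyl member has the lower barrier.

Going from M06-2X/def2-TZVP to ωB97M-V/def2-TZVP, the barrier of the pentafluorophenyl member moves by -0.4 kcal/mol, that of the 2-chlorophenyl member by -0.4 kcal/mol; the gap, the 2-chlorophenyl member's barrier less the pentafluorophenyl member's, stays at +1.9 kcal/mol: unchanged to the tenth.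

Over 333 counted pairs, made of 229 reactions of this class, barriers move by 0.9 kcal/mol in the median, gaps by 0.3 kcal/mol, each taken without its sign; in eight of ten pairs the gap moves by 0.5 kcal/mol at most; of the 231 pairs whose gap is called at M06-2X/def2-TZVP, the order at ωB97M-V/def2-TZVP is the same in 212, the reverse in none and too close to call in 19; the count takes in this pair too.

With a further pair of the class in view, the estimate of the gap at ωB97M-V/def2-TZVP is the gap at M06-2X/def2-TZVP, to within 0.5 kcal/mol in eight cases of ten; against a gap's 0.3 kcal/mol, a barrier's own median move is 0.9 kcal/mol: twice as much or more; these numbers leave aside how near either level comes to the truth.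

This pair's gap moves by 0.0 kcal/mol, within the allowance of 0.5 kcal/mol; and the order stands: the lower barrier is the pentafluorophenyl member's at M06-2X/def2-TZVP and at ωB97M-V/def2-TZVP.

How often such an estimate holds was counted on some computed cases of the class; for further cases it may hold less often.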